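`[CH:6]#[N+:1][CH2-:2].CN(C)C(=O)[C:3](C)=[CH2:8]`

Notes to self, starting from the drawing: on the alkene, C3 carries a methyl group and a dimethylamide group, and C8 is a bare methylene end; on the ylide, C2 is a methylene end with a formal minus charge, its neighbour N1 has the formal plus, and C6 carries one hydrogen.

The step as drawn: `[CH:6]#[N+:1][CH2-:2].CN(C)C(=O)[C:3](C)=[CH2:8]>>CN(C)C(=O)[C@@:3]1(C)[CH2:2][N:1]=[CH:6][CH2:8]1`.

As drawn, from left to right, this step is a 1,3-dipolar cycloaddition of a nitrile ylide to an alkene.

Left side: the nitrile ylide `[CH:6]#[N+:1][CH2-:2]` is a three-atom chain, C6, N1, C2, with a carbon-nitrogen triple bond at its C6 end. The alkene `[CH2:8]=[C:3](C)C(=O)N(C)C` brings the double bond C8-C3, and the carbonyl carbon of the amide is attached directly to C3.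

Right side: `CN(C)C(=O)[C@]1(C)CC=NC1` is one neutral molecule with a five-membered ring that holds one nitrogen.

Two bonds are new: C6-C8 forms at one end of the ylide, and C2-C3 forms at the other. C8-C3 drops to a single bond. The carbon-nitrogen triple bond of the ylide appears in the ring as a carbon-nitrogen double bond. No pair of atoms bonded on the left is apart on the right. C3 ends up with four carbon neighbours, namely the methyl carbon, the carbonyl carbon, C2 and C8, and it is drawn with a defined configuration.

All energies are electronic energies in the gas phase; only the level of the energy changes: the geometries are those of B3LYP-D3(BJ)/def2-SVP; a reaction energy is the difference between the separate, relaxed molecules of the two sides.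

For this step the calculation gives a reaction energy of -60.3 kcal/mol at B3LYP/def2-SVP and of -67.7 kcal/mol at B3LYP-D3(BJ)/def2-SVP: the reaction energy shifts by -7.4 kcal/mol.

Over 262 counted steps of this class, the shift has its median at -7.4 kcal/mol; -9.0 kcal/mol to -6.1 kcal/mol holds eight of ten; this step is among those counted and lies inside that span.

With a further step of this class in hand, take 7.4 kcal/mol off its reaction energy at B3LYP/def2-SVP to estimate the one at B3LYP-D3(BJ)/def2-SVP, allowing 1.6 kcal/mol, that span's farthest reach from its median; such a margin covers the move from one level to the other and says nothing of the error left at the second.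

Worked on this step, -60.3 kcal/mol less 7.4 kcal/mol makes -67.7 kcal/mol: the value at B3LYP-D3(BJ)/def2-SVP, to the tenth.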